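What has to happen to the bonds in `[H]/N=[CH:5]/[C:6](=C)[CH:8]=[O:9]>>[H]/N=[CH:5]/[O:9][CH:8]=[C:6]=C`, and how high is the barrier for it?

C5-O9 has to form and C6-C5 has to break. A carbon-oxygen bond forms, a carbon-carbon bond breaks, a carbon-carbon single bond becomes a double bond and a carbon-oxygen double bond becomes a single bond: this step and the other members of its class, steps that start from one molecule, taken from two public data sets and computed anew, share this pattern of bonds. The sorting looks at the changing bonds and at which of them share an atom, at nothing beyond in the molecule; the members hold up to 10 non-hydrogen atoms.

Start with the reactant, an open chain with no ring. C6 is its branching point: it carries three carbon neighbours, namely C5, C8 and a methylene end, and the methylene end is joined to it by a double bond. C5 is the carbon of an imine group: it bears one hydrogen and a double bond to a nitrogen that carries a hydrogen of its own. C8 is the carbon of an aldehyde group: it bears one hydrogen and a double bond to O9. C5 and O9 share no bond in the reactant, and C6 and C8 lie between them.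

The reacting atoms C5, C6, C8 and O9 form a ring of four atoms at the saddle point. C6-C8 rises to a double bond and C8-O9 drops to a single bond. The product is an open chain in which O9 bridges C5 and C8, C5 bears O9 where it bore C6, and C6 carries two double bonds, one to C8 and one to the methylene end.

The two barriers told here count from the minimum at the reactant end of the path; in this class one molecule passes through the saddle point; all at B3LYP-D3(BJ)/def2-SVP, geometries and harmonic frequencies too, as an ideal gas at 298.15 K and 1 atm. The Gibbs free energy of activation is the electronic barrier plus the changes in zero-point energy and thermal enthalpy, plus the entropy term, which is minus the temperature times the change in entropy. For this step the calculation gives 93.6 kcal/mol in electronic energy and 90.9 kcal/mol in free energy: its correction is -2.7 kcal/mol. 244 steps counted for the class: a median correction of -1.8 kcal/mol, four in five between -3.2 kcal/mol and -0.4 kcal/mol; this step's correction lies inside that range. The rule to carry over: electronic barrier less 1.8 kcal/mol gives the barrier in free energy, within 1.4 kcal/mol for at least four in five counted steps. 93.6 kcal/mol less 1.8 kcal/mol leaves 91.8 kcal/mol; computed: 90.9 kcal/mol; the gap, 0.9 kcal/mol, lies inside the margin.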